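Look at what sits on the reacting atoms in this reaction: `CC[C:1]1(CC)[N:8]=[N:9][C:5](CC#N)(CC#N)[S:3]1>>CC[C:1](CC)=[S+:3][C-:5](CC#N)CC#N.[N:8]#[N:9]`. As drawn, from left to right, this step is a loss of dinitrogen from a 2,5-dihydro-1,3,4-thiadiazole to a reactive thiocarbonyl ylide, which goes on to a thiirane in the Barton-Kellogg olefination. Start at C1: what does it carry? Two ethyl groups, and it is bonded in the ring to N8 and S3. And C5? Two cyanomethyl groups, each a methylene with a cyano group at its end, and it is bonded in the ring to N9 and S3. Neither ring carbon has a hydrogen as drawn. What links these two carbons? On one side a lone sulfur, S3; on the other the pair N8 and N9, joined by a double bond, and that makes a five-membered ring. Does any atom of this molecule carry a formal charge? None does. How many molecules do you start from? One, and you end with two. Which bonds break? C1-N8 breaks, and N9-C5 breaks. The nitrogen pair departs as dinitrogen, in which N8-N9 rises to a triple bond. What is new in the other product? It is an open chain: C1 bears its two ethyl groups and a new double bond to S3, S3 bears a formal positive charge, and C5 bears a formal negative charge beside its two cyanomethyl groups.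

The two barriers are taken from the reactant at its lowest located minimum; one level serves throughout, B3LYP-D3(BJ)/def2-SVP in the gas phase, for geometries and harmonic frequencies too; in this class one molecule passes through the saddle point. Vibrations keep half a quantum each even at absolute zero: the zero-point energy; its change on the way to the saddle point goes into the barrier. This step's barrier is 33.7 kcal/mol in electronic energy and 31.1 kcal/mol with zero-point energy: a correction of -2.6 kcal/mol. Among 36 steps of this class the correction runs from -2.8 kcal/mol to -2.3 kcal/mol in four cases of five, with -2.5 kcal/mol as its median; the step told here lies inside that range. For a further step of the class: its electronic barrier less 2.5 kcal/mol, margin 0.3 kcal/mol: enough in at least four of five counted steps. The rule's answer for this step is 31.2 kcal/mol, the calculated barrier 31.1 kcal/mol; they part by 0.1 kcal/mol: inside the margin.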